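`C[N+:4]([C-:6](c1ccccc1F)[CH:3]=[CH2:8])=[CH2:5]>>C[N:4]1[C:6](c2ccccc2F)=[CH:3][CH2:8][CH2:5]1`

`COc1ccc([C-:6]([CH:3]=[CH2:8])[N+:4](C)=[CH2:5])cc1>>COc1ccc([C:6]2=[CH:3][CH2:8][CH2:5][N:4]2C)cc1`

Taken from left to right as drawn, the one reaction is a 1,5-electrocyclisation of a C-vinyl azomethine ylide and so is the other.

The one change between the two structures is the aryl group on C6: a 2-fluorophenyl group in the 2-fluorophenyl member, a 4-methoxyphenyl group in the 4-methoxyphenyl member. On the left-hand side of each reaction stands an open-chain ylide. N4 bears a methyl group and a formal positive charge, and it is double-bonded to the methylene carbon C5. C6, bonded to N4, bears the formal negative charge and a vinyl unit, with C3 attached to C6 and C8 as the terminal methylene carbon. On the right-hand side stands a neutral five-membered ring of N4, C5, C8, C3 and C6. The new bond C5-C8 closes this ring. C6-C3 rises to a double bond. The double bonds N4-C5 and C3-C8 of the left-hand side are gone: N4-C5 drops to a single bond, and C3-C8 drops to a single bond. On each side the aryl group sits on C6, an atom whose bonds change, and C3 and N4 stand between C6 and the two ends of C5-C8. Within the aryl group, the fluorine stands ortho and the methoxy group para to the ring carbon bonded to C6, further off from the atoms whose bonds change.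

Two reaction energies within 1.0 kcal/mol of each other are too close to call; otherwise the more negative one is named as the lower; only the level changes; the reaction energies stay electronic and in the gas phase; reactants and products keep the structures optimised at B3LYP-D3(BJ)/def2-SVP, at whichever level their energy is computed; both reaction energies are defined alike: the difference between the reactant and the product, each at its lowest located minimum, with the left-hand side subtracted.

The 2-fluorophenyl member's reaction energy at B3LYP/def2-SVP amounts to -37.4 kcal/mol, the 4-methoxyphenyl member's to -39.7 kcal/mol, so that the 4-methoxyphenyl member lies 2.3 kcal/mol lower.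

At B3LYP-D3(BJ)/def2-SVP the 2-fluorophenyl member shows a reaction energy of -36.6 kcal/mol, the 4-methoxyphenyl member one of -39.0 kcal/mol: a difference of 2.4 kcal/mol, and the 4-methoxyphenyl member lies lower.

On paper, the 4-methoxyphenyl member's reaction forwards and the 2-fluorophenyl member's backwards add up to an exchange, whose energy is the 4-methoxyphenyl member's reaction energy less the 2-fluorophenyl member's.

Putting B3LYP-D3(BJ)/def2-SVP in place of B3LYP/def2-SVP shifts the 2-fluorophenyl member's reaction energy by +0.8 kcal/mol and the 4-methoxyphenyl member's by +0.7 kcal/mol; the difference was -2.3 kcal/mol and becomes -2.4 kcal/mol: a change of 0.1 kcal/mol.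

In this class, where 122 pairs of 78 reactions are counted, the median shift of a reaction energy is 0.6 kcal/mol in size, the median change of a difference 0.2 kcal/mol; eight in ten differences change by 0.7 kcal/mol or less; 107 pairs can be ranked at B3LYP/def2-SVP, and at B3LYP-D3(BJ)/def2-SVP the ranking is unchanged in 105, reversed in none and lost, as too close, in 2; this pair was itself counted.

On a further pair from this class, carry the difference at B3LYP/def2-SVP over unchanged; eight times out of ten the difference at B3LYP-D3(BJ)/def2-SVP lies within 0.7 kcal/mol of that; the ranking is kept in 105 of 107 ranked pairs; for a single reaction energy the median shift is 0.6 kcal/mol, two times the difference's 0.2 kcal/mol or more; agreement between the two settings is counted; the accuracy of either level is a separate matter.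

This pair's own difference changes by 0.1 kcal/mol between the two settings, within the rule's 0.7 kcal/mol; and the 4-methoxyphenyl member keeps the lower reaction energy from B3LYP/def2-SVP to B3LYP-D3(BJ)/def2-SVP.

How often such an estimate holds was counted on some computed cases of the class; for further cases it may hold less often.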